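`[BH3-:8][NH3+:1].C[CH:4]=[O:5]`

What does one methyl group on C4 do to the passage of two hydrogens from `[BH3-][NH3+]` onto a carbonyl group? Let us write the step on the board: `[BH3-:8][NH3+:1].C[CH:4]=[O:5]>>[BH2:8][NH2:1].C[CH2:4][OH:5]`. The partner here is `CC=O`, our methyl member. Its counterpart is `C=O`, our hydrogen member, and nothing else differs.

We read the labels slowly. H8 sits on boron and H1 sits on nitrogen. H8-C4 forms and B8-H8 breaks; H1-O5 forms and H1-N1 breaks; C4-O5 drops to a single bond. The varied group is bonded directly to C4, an atom that gains a bond in this step, and O5 is the neighbour of C4.

We put our questions on the board. How high is the barrier in each member? How far has each bond come at each transition state? What charge sits on C4? Where does the step end?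

We begin with the energies. What follows is electronic energy at ωB97M-V/def2-TZVP on geometries from B3LYP-D3(BJ)/def2-SVP in the gas phase wherever nothing else is named, with each barrier counted from the separated molecules. In the calculation, going from the hydrogen member to the methyl member raises the barrier in electronic energy above the separated molecules at ωB97M-V/def2-TZVP//B3LYP-D3(BJ)/def2-SVP in the gas phase by 3.2 kcal/mol, from 2.0 kcal/mol to 5.2 kcal/mol.

Now we stand at each transition state and go through the bonds. By bond order is meant the Wiberg bond order in the IAO basis, by charge the IAO charge, at B3LYP-D3(BJ)/def2-SVP. The transition state is early in both members.

The varied group sits on C4. The bond to ask about next is H8-C4, and with it B8-H8, the bond that delivers H8. Here at the transition state of the methyl member, B8-H8 and H8-C4 are about equally far along, and at the transition state of the hydrogen member, B8-H8 and H8-C4 are about equally far along.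

We walk across to the oxygen end, where H1 travels from N1 to O5. H1-O5 and H1-N1 are about equally far along at the transition state of the methyl member, and H1-O5 and H1-N1 are about equally far along at the transition state of the hydrogen member.

How do the hydrogen bound for carbon and the hydrogen bound for oxygen stand against each other? At the transition state of the methyl member, B8-H8 is further along than H1-O5, and at the transition state of the methyl member, H1-N1 is less advanced than B8-H8. For the other member, at the transition state of the hydrogen member, B8-H8 is further along than H1-O5, and B8-H8 is further along than H1-N1 at the transition state of the hydrogen member. On the carbon side of that member, at the transition state of the hydrogen member, H1-O5 is less advanced than H8-C4, and at the transition state of the hydrogen member, H1-N1 is less advanced than H8-C4.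

Now we set the two saddle points side by side. Bond by bond and atom by atom, the two members are about the same in the share of its change in bond order that H1-O5 has made, the share of its change in bond order that H8-C4 has made, the share of its change in bond order that H1-N1 has made, the share of its change in bond order that B8-H8 has made, the charge on H1, the charge on N1, the charge on B8, the charge on H8 and the charge on O5, all at the transition state.

One reacting atom remains, the one that carries the varied group. The charge on C4 at the transition state of the methyl member, 0.20 e, is more positive than that at the transition state of the hydrogen member, 0.07 e.

Where does the step end, with `BN` beside `CCO` or `CO`? For the two ends of the step, the calculation has it that the reaction energy in electronic energy between the separate, relaxed molecules of the two sides at ωB97M-V/def2-TZVP//B3LYP-D3(BJ)/def2-SVP in the gas phase for the methyl member, -22.7 kcal/mol, is higher than that for the hydrogen member, -28.6 kcal/mol.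

We close with the second pair of barriers: the barrier in electronic energy above the separated molecules at B3LYP-D3(BJ)/def2-SVP in the gas phase for the hydrogen member, -4.0 kcal/mol, is lower than that for the methyl member, -0.6 kcal/mol.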